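The bond to be broken in `O=[C:1]1[CH:6]=[C:4](c2ccccc2)[C@H:9]1c1ccncc1>>O=[C:1]=[CH:6]/[C:4](c1ccccc1)=[CH:9]/c1ccncc1` is C1-C9; the bonds to be made are double bonds, at C1-C6 and at C4-C9, from single bonds between atoms already joined. As drawn, from left to right, this step is an electrocyclic ring opening of a cyclobutenone to a vinylketene. The reactant holds a four-membered ring of four carbons, with C1, C6, C4 and C9 in that order around it. C1 is the carbonyl carbon: it carries the exocyclic oxygen and is joined to C6 and C9. C6 bears one hydrogen and is joined to C4 by the double bond of the ring. C4 bears a phenyl group. C9 is the saturated carbon of the ring and a stereocentre as drawn; it bears one hydrogen and a pyridine ring, attached through the carbon para to the ring nitrogen. The two aromatic substituents therefore stand on neighbouring ring atoms, C4 and C9, and the bond to be broken joins the carbonyl carbon to the carbon that bears the pyridine ring. C6-C4 drops to a single bond. The product is an open chain of the same four carbons, running C1, C6, C4, C9. New in it are the ketene unit, in which C1 carries double bonds to both the oxygen and C6, and the double bond C4-C9. C4 bears the phenyl group in the product, and C9 bears its hydrogen and the pyridine ring, which stands trans to C6 across the new double bond as drawn. Electronic energies in the gas phase, barriers from the minimum at the reactant end of the path; both levels on geometries from B3LYP-D3(BJ)/def2-SVP. +4.4 kcal/mol: by so much this step's barrier moves from B3LYP-D3(BJ)/def2-SVP, 19.8 kcal/mol, to ωB97M-V/def2-TZVP, 24.2 kcal/mol. Its class, 91 steps computed alike, has a median of +4.1 kcal/mol for that change, with eight of ten from +2.9 kcal/mol to +5.2 kcal/mol: this step lies inside that span. A next step of this class computed alike: its barrier at B3LYP-D3(BJ)/def2-SVP plus the class's median, give or take 1.2 kcal/mol, is what to expect at ωB97M-V/def2-TZVP: it held in eight of ten or more of these steps. For this step the sum is 23.9 kcal/mol and the barrier at ωB97M-V/def2-TZVP 24.2 kcal/mol: 0.3 kcal/mol apart, within the allowance.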